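`Fc1ccc([C:4]#[N+:5][O-:8])cc1.FC(F)(F)[C:6]#[CH:3]>>Fc1ccc(-[c:4]2[n:5][o:8][cH:3][c:6]2C(F)(F)F)cc1`

`CC(C)[C:4]#[N+:5][O-:8].FC(F)(F)[C:6]#[CH:3]>>CC(C)[c:4]1[n:5][o:8][cH:3][c:6]1C(F)(F)F`

One class holds both reactions shown: taken from left to right as drawn, either one is a 1,3-dipolar cycloaddition of a nitrile oxide to an alkyne.

In the 4-fluorophenyl member and the isopropyl member alike, one of the two molecules on the left-hand side is the same alkyne, `FC(F)(F)[C:6]#[CH:3]`, with a trifluoromethyl group on C6 and a hydrogen on C3. Beside it stands a nitrile oxide, the chain C4, N5, O8, with a triple bond C4-N5, a positive formal charge on N5 and a negative one on O8: `Fc1ccc([C:4]#[N+:5][O-:8])cc1` in the 4-fluorophenyl member, `CC(C)[C:4]#[N+:5][O-:8]` in the isopropyl member. The right-hand side holds one molecule with a five-membered ring: `Fc1ccc(-[c:4]2[n:5][o:8][cH:3][c:6]2C(F)(F)F)cc1` in the 4-fluorophenyl member, `CC(C)[c:4]1[n:5][o:8][cH:3][c:6]1C(F)(F)F` in the isopropyl member. Two bonds are new in both reactions, C4-C6 and O8-C3, and they close the ring. Neither reaction loses a connection between two atoms outright. What is gone are the triple bonds C4-N5 and C6-C3, which stand as ring bonds on the right-hand side, and the formal charges on N5 and O8.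

The one group that is changed is the group on C4: a 4-fluorophenyl group in one member, an isopropyl group in the other. On both sides of each reaction it sits directly on C4, an atom that gains the new bond to C6. On the right-hand side, C6 next to it bears the trifluoromethyl group.

Neither kind of energy has structures of its own: structures and harmonic frequencies are those of B3LYP-D3(BJ)/def2-SVP; either member's reaction energy is a difference between the separate, relaxed molecules of the two sides: right-hand side less left-hand side; a difference of 1.0 kcal/mol or less is too close to call; above that, the lower reaction energy is the more negative or less positive one; the four reaction energies are computed at B3LYP-D3(BJ)/def2-SVP for the gas phase; the conditions behind a free energy are an ideal gas at 1 atm for each molecule, and 298.15 K; two molecules end as one in both reactions: translation and rotation are given up for vibration, a loss of entropy that the free energy counts and the electronic energy does not.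

In electronic energy, -86.0 kcal/mol is computed as the reaction energy of the 4-fluorophenyl member, -88.0 kcal/mol as that of the isopropyl member: a difference of 2.0 kcal/mol, and the isopropyl member lies lower.

The 4-fluorophenyl member's reaction energy in free energy amounts to -68.0 kcal/mol, the isopropyl member's to -70.0 kcal/mol, so that the isopropyl member lies 2.0 kcal/mol lower.

The isopropyl member's reaction energy less the 4-fluorophenyl member's equals the energy of an exchange on paper, in which the isopropyl member's reaction runs forwards and the 4-fluorophenyl member's backwards.

The 4-fluorophenyl member's reaction energy shifts by +18.0 kcal/mol between electronic energy and free energy; the isopropyl member's shifts by +18.0 kcal/mol: the difference stays at -2.0 kcal/mol, the same to the tenth.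

In this class, where 245 pairs of 172 reactions are counted, one reaction energy shifts by 17.8 kcal/mol and a pair's difference by 0.7 kcal/mol (median sizes); in eight pairs out of ten the difference changes by 1.3 kcal/mol at most; a lower member is named in electronic energy in 156 pairs; in free energy that member stays lower in 143, gives way in none, and the call is too close in 13; this pair was itself counted for the class.

On a further pair from this class, carry the difference in electronic energy over unchanged; eight times out of ten the difference in free energy lies within 1.3 kcal/mol of that; in 143 of the 156 ranked pairs the lower member stays the same; a difference changes by 0.7 kcal/mol in the median, a reaction energy on its own shifts by 17.8 kcal/mol: at least twice as much; agreement between the two settings is counted; the accuracy of the harmonic treatment is a separate matter.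

In this pair the difference is the same to the tenth at both settings, within the rule's 1.3 kcal/mol; the isopropyl member stays the lower member, in electronic energy and in free energy.

How often such an estimate holds was counted on some computed cases of the class; for further cases it may hold less often.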